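I look at the drawn structures first. `C[C:2](C)=[S+:3][O-:4]` carries two methyl groups on C2. C2 is double-bonded to S3, and S3 carries O4 with its negative charge. The other molecule is `c1cncc([C:8]#[CH:6])c1`. It is a terminal alkyne: C6 holds a hydrogen and C8 holds the pyridyl ring.

Now the reacting ends. C2 and O4 sit at the two ends of the three-atom unit C2, S3, O4. C6 and C8 are the two ends of the triple bond. Each end of the one unit must meet an end of the other. That allows two pairings. Which carbon of the alkyne does C2 meet? That is the whole fork.

I take the first pairing. C2-C6 forms and O4-C8 forms. This is the path called substituted carbon at oxygen, and it ends at `C[C:2]1(C)[CH:6]=[C:8](c2cccnc2)[O:4][S:3]1`. Now the second pairing. C2-C8 forms and O4-C6 forms. This is the path called substituted carbon at carbon, and it ends at `CC1(C)SOC=C1c1cccnc1`.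

Each path makes one new carbon-carbon bond and one new carbon-oxygen bond. In both products a ring of five atoms holds C2, S3, O4 and the two alkyne carbons. In both, C2-S3 drops to a single bond and C6-C8 ends as a double bond. The methyl groups stay on C2, and C6 keeps its hydrogen. C8 and its ring end up bonded to O4 in the one product and to C2 in the other.

What would one expect from the structures alone? The forecaster reasoned that C2 and C6 should carry the large orbital coefficients of their molecules. The forecaster reasoned that orbital matching should therefore join C2 to C6 and leave O4 to close onto C8. The forecaster thought that a bond from C2 to C8 would force the pyridyl ring to twist out of conjugation. The forecaster argued that the small oxygen next to the ring would keep that ring coplanar. The forecaster expected that the substituted carbon at oxygen path would have the lower barrier.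

Energies are given in electronic energy at ωB97M-V/def2-TZVP//B3LYP-D3(BJ)/def2-SVP in the gas phase, unless something else is named, and a barrier is counted from the separated molecules. The blind forecast that the substituted carbon at oxygen path would have the lower barrier does not hold: the barrier in electronic energy above the separated molecules at ωB97M-V/def2-TZVP//B3LYP-D3(BJ)/def2-SVP in the gas phase on the substituted carbon at carbon path, 23.7 kcal/mol, and that on the substituted carbon at oxygen path, 22.8 kcal/mol, are about the same.

I go to the saddle points next. The charges are IAO charges and the bond orders are of Wiberg's kind, in the IAO basis, at B3LYP-D3(BJ)/def2-SVP. I ask how far each new bond has come. The calculation finds C2-C6 at 2.08 Å and O4-C8 at 2.39 Å at the transition state of the substituted carbon at oxygen path. C2-C6 is further along than O4-C8 at the transition state of the substituted carbon at oxygen path. The other path shows C2-C8 at 2.49 Å and O4-C6 at 1.89 Å at the transition state of the substituted carbon at carbon path. The transition state is early in both paths.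

Now I put the two barriers side by side. The barrier in electronic energy above the separated molecules at ωB97M-V/def2-TZVP//B3LYP-D3(BJ)/def2-SVP in the gas phase of the substituted carbon at oxygen path and that of the substituted carbon at carbon path lie 0.9 kcal/mol apart, which counts as about the same. The substituted carbon at oxygen path and the substituted carbon at carbon path lie too close to name a winner.

I turn to the charges at the two saddle points. I begin with O4. The charge on O4 at the transition state of the substituted carbon at carbon path, -0.65 e, is more positive than that at the transition state of the substituted carbon at oxygen path, -0.75 e. Then C2: the charge on C2 at the transition state of the substituted carbon at carbon path, -0.09 e, and that at the transition state of the substituted carbon at oxygen path, -0.08 e, are about the same. C6 and C8 come next. The calculation places a charge of -0.24 e on C6 at the transition state of the substituted carbon at oxygen path and a charge of 0.03 e on C8. Across the fork stand a charge of -0.09 e on C6 at the transition state of the substituted carbon at carbon path and a charge of -0.12 e on C8.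

Next I look at where each path ends. The reaction energy in electronic energy between the separate, relaxed molecules of the two sides at ωB97M-V/def2-TZVP//B3LYP-D3(BJ)/def2-SVP in the gas phase on the substituted carbon at carbon path, -45.6 kcal/mol, is higher than that on the substituted carbon at oxygen path, -48.8 kcal/mol.

One comparison remains for the barriers. The barrier in electronic energy above the separated molecules at B3LYP-D3(BJ)/def2-SVP in the gas phase on the substituted carbon at carbon path, 12.2 kcal/mol, and that on the substituted carbon at oxygen path, 12.2 kcal/mol, are about the same.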